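What could the forecaster see, and what stayed hidden? It saw the structures, the bonds that change, the level, the medium and what was asked, and it saw no number of the calculation. You can start from the same place, so here is the step as drawn: `COc1ccccc1[C:9]1=[CH:6][C@H:1](C)[C:3](=[O:7])[CH2:4]1>>COc1ccccc1[C:9](/[CH:6]=[CH:1]/C)=[CH2:4].[C-:3]#[O+:7]`. As drawn, from left to right, this step is a cheletropic loss of carbon monoxide from a cyclic ketone to a diene.

Read the left side first. The reactant is a five-membered cyclic ketone with a methoxyphenyl group on the ring. C3 is the carbonyl carbon, bonded to O7 and flanked by C1 and C4. C1 carries the methyl group, C4 is a methylene carbon, and C9 carries the methoxyphenyl group. Which bonds must go? C1-C3 and C4-C3 break, and C3 leaves with O7 as carbon monoxide. On the right side, C1-C6 and C9-C4 are drawn double, C3-O7 rises to a triple bond, and C6-C9 drops to a single bond.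

What would you say about the barrier from that alone? The forecaster reasoned that the barrier should reflect the weakening of two carbon-carbon bonds while the new double bonds are partly formed. And the substituents? The forecaster expected them to help moderately. The methyl group on C1 should stabilise the character developing at that centre, and the methoxyphenyl group on C9 should extend the conjugation of the emerging diene. The forecaster concluded that the barrier should lie somewhat below the value for the bare ring.

What about the two breaking bonds? The forecaster expected them to be unequal at the transition state. C1-C3 should be the more advanced of the two, because it is attached to the more substituted carbon, and C4-C3 should trail it slightly. The forecaster guessed a length for each. And where on the path should the saddle point stand? The forecaster reasoned that the energy change should be close to neutral, with the gain in conjugation balancing the cost of the two bonds. A central transition state should come from that balance.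

Now open the calculation, and begin with the ring. The reactant has a C1-C3 distance of 1.53 Å at the reactant end of the path and a C4-C3 distance of 1.53 Å. The saddle point has a single imaginary frequency of 517i cm-1. There the optimised structure shows a C1-C3 distance of 2.23 Å at the transition state. The forecast of 2.20 Å for C1-C3 is 0.03 Å shorter than the calculated value and counts as a hit. Turn to the bond on the methylene side, which comes to a C4-C3 distance of 1.99 Å. The forecast of 2.05 Å for C4-C3 is 0.06 Å longer than the calculated value and counts as a hit. Which bond carries the motion of the saddle point? Of the stretching of the two breaking bonds in the imaginary mode, C1-C3 makes up 28%, and of the stretching of the two breaking bonds in the imaginary mode, C4-C3 makes up 72%.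

How high is the climb to this structure? What follows is electronic energy at ωB97M-V/def2-TZVP on geometries from B3LYP-D3(BJ)/def2-SVP in the gas phase wherever nothing else is named, with each barrier counted from the minimum at the reactant end of the path. Keeping the structures of the saddle point and of the minima on both sides as B3LYP-D3(BJ)/def2-SVP gave them, the barrier in electronic energy above the minimum at the reactant end of the path in the gas phase is 54.1 kcal/mol at B3LYP-D3(BJ)/def2-SVP, 53.8 kcal/mol at M06-2X/def2-TZVP, 60.7 kcal/mol at PBE0-D3(BJ)/def2-SVP, 61.8 kcal/mol at ωB97X-D/def2-SVP and 55.8 kcal/mol at ωB97M-V/def2-TZVP. The blind forecast of 47.0 kcal/mol for the barrier in electronic energy above the minimum at the reactant end of the path at ωB97M-V/def2-TZVP//B3LYP-D3(BJ)/def2-SVP in the gas phase lies 8.8 kcal/mol under the calculated value.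

How far have the bonds come at the top? Bond orders are Wiberg bond orders in the IAO basis and charges are IAO charges, at B3LYP-D3(BJ)/def2-SVP. The two breaking bonds appear as C1-C3 with a bond order of 0.34 at the transition state and C4-C3 with a bond order of 0.48. Around the ring you find C1-C6 with a bond order of 1.44, C9-C4 with a bond order of 1.33 and C6-C9 with a bond order of 1.37. The departing fragment has C3-O7 with a bond order of 2.22. Look at its carbon too, which carries 0.39 e on C3 at the reactant end of the path and then 0.19 e on C3 at the transition state. C1-C3 has made 64% of its change in bond order, and C4-C3 has made 50% of its change in bond order. On average the two breaking bonds stand at 57% of their change in bond order. Along the path the bonds change in one stage. The blind forecast that the transition state would be central holds: the transition state is central.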